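`Cl[C:7]#[N+:6][O-:1].[CH2:4]=[S:9]>>Cl[C:7]1=[N:6][O:1][CH2:4][S:9]1`

`Cl[C:7]#[N+:6][O-:1].c1coc([CH:4]=[S:9])n1>>Cl[C:7]1=[N:6][O:1][C@@H:4](c2ncco2)[S:9]1`

The two reactions shown share their class: either one, taken from left to right as drawn, is a 1,3-dipolar cycloaddition of a nitrile oxide to a thiocarbonyl group.

From the hydrogen member to the oxazol-2-yl member a single group is exchanged: one of the two hydrogens on C4 is replaced by an oxazol-2-yl group, a five-membered ring that holds oxygen and nitrogen and is joined to C4 through the ring carbon lying between them. On the left-hand side of each reaction stand two molecules. One is the same in both members: a nitrile oxide, with chlorine on C7, C7 triply bonded to N6, and N6, with a formal positive charge, bonded to O1, with a formal negative charge. The other is the thiocarbonyl partner, with C4 doubly bonded to S9. On the right-hand side stands one uncharged molecule, a five-membered ring that runs C7, N6, O1, C4, S9 and back to C7. It has two bonds that the left-hand side lacks: C7-S9 and O1-C4. C7-N6 drops to a double bond, S9-C4 drops to a single bond, and no bond is lost outright. The oxazol-2-yl group stands on C4 on both sides, directly on an atom whose bonds change.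

The structures of reactants and products were optimised once, in the gas phase, and both media use them; a reaction energy is, for both members, the difference between the separate, relaxed molecules of the two sides, left-hand side subtracted from right-hand side; neither the kind of energy nor the level changes: each number is an electronic reaction energy at B3LYP-D3(BJ)/def2-SVP; a difference of 1.0 kcal/mol or less is too close to call; above that, the lower reaction energy is the more negative or less positive one. In the gas phase the reaction energy of the hydrogen member is -50.8 kcal/mol and that of the oxazol-2-yl member -43.1 kcal/mol: a difference of 7.7 kcal/mol, and the hydrogen member lies lower. In a conductor-like polarizable continuum model of acetonitrile, -50.2 kcal/mol is computed as the reaction energy of the hydrogen member, -41.2 kcal/mol as that of the oxazol-2-yl member, so that the hydrogen member lies 9.0 kcal/mol lower. The difference, the oxazol-2-yl member's reaction energy less the hydrogen member's, is what a formal exchange would cost or give: the oxazol-2-yl member's reaction forwards together with the hydrogen member's backwards. The hydrogen member's reaction energy shifts by +0.6 kcal/mol between the gas phase and the conductor-like model of acetonitrile; the oxazol-2-yl member's shifts by +1.9 kcal/mol: the difference goes from +7.7 kcal/mol to +9.0 kcal/mol, a change of 1.3 kcal/mol. For this class the count runs over 83 pairs, which draw on 59 reactions: the median shift of a reaction energy is 2.1 kcal/mol in size, the median change of a difference 0.2 kcal/mol; eight in ten differences change by 0.9 kcal/mol or less; for the 55 pairs that can be ranked in the gas phase, the ranking in the conductor-like model of acetonitrile is the same in 53, reversed in none and too close to call in 2; that count includes this pair. For a pair of the class that was not counted, take the difference in the conductor-like model of acetonitrile to be its value in the gas phase: within 0.9 kcal/mol of that value eight times out of ten; the ranking is kept in 53 of 55 ranked pairs; for a single reaction energy the median shift is 2.1 kcal/mol, two times the difference's 0.2 kcal/mol or more; whether the continuum model is right in itself, these counts do not say. The rule, applied to this pair, misses by 1.3 kcal/mol, outside the 0.9 kcal/mol allowed; and the hydrogen member keeps the lower reaction energy from the gas phase to the conductor-like model of acetonitrile.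

How often such an estimate holds was counted on some computed cases of the class; for further cases it may hold less often.

B3LYP-D3(BJ)/def2-SVP puts the gas-phase reaction energies too high: on the same geometries ωB97M-V/def2-TZVP gives -59.0 kcal/mol for the hydrogen member and -53.3 kcal/mol for the oxazol-2-yl member.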